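Start with the drawing: `S(=O)([C@H]1c2c(c(F)ccc2F)OC[C@@H]1C[OH:3])(c1ccc(Cl)cc1)=O.N(C)(c1cc[n+:1]([C:9](=O)C)cc1)C.[C:2]([O-:6])(=O)C>>Clc1ccc(S(=O)([C@H]2c3c(c(F)ccc3F)OC[C@@H]2C[O:3][C:9](=O)C)=O)cc1.O=[C:2]([OH:6])C.c1[n:1]ccc(c1)N(C)C`. The substrate has a six-membered ring holding one oxygen, fused to a benzene ring with two fluorines. One carbon of the six-membered ring bears the sulfonyl group with its chlorophenyl ring. The ring carbon next to it bears a methylene group, and on that methylene stands O3, a hydroxyl oxygen carrying H3. C9 is the carbonyl carbon of the acetyl group. It carries a methyl group and is bonded to N1, the ring nitrogen of the acetyl dimethylaminopyridinium, which bears the formal positive charge. The dimethylamino group stands para to N1. O6 is an oxygen of the acetate, with the formal negative charge, and C2 is the carboxylate carbon.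

As drawn, O3-C9 and H3-O6 form, while C9-N1 and O3-H3 break. The drawing shows an acyl transfer from an acyl pyridinium ion to an alcohol, with a carboxylate taking the proton.

At the saddle point, how close is O3 to C9, and has N1 moved away from C9? Which oxygen is nearer to H3? The saddle point shows O3-C9 measuring 2.04 Å and H3-O6 at 1.16 Å and C9-N1 at 1.53 Å and O3-H3 at 1.25 Å. For comparison, the reactant has C9-N1 of length 1.47 Å at the path's reactant end and O3-H3 measuring 1.01 Å at the reactant end. The product has O3-C9 at 1.37 Å at the path's end and H3-O6 measuring 0.98 Å at the product end.

Lengths alone leave open how much bonding each contact carries. Here, the Wiberg bond orders were taken from GFN2-xTB. How far has each bond changed in the one picture at the transition state? Around the acetyl carbon, the calculation shows a bond order of 0.26 for O3-C9 in the transition structure beside a bond order of 0.83 for C9-N1. Around the moving hydrogen, it has a bond order of 0.33 for O3-H3 beside a bond order of 0.49 for H3-O6. And what of the carbon-oxygen bond inside the acetate? That bond shows a bond order of 1.32 for C2-O6.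

How high is the barrier, and where does the step finish? Now the energies: the zero is the minimum at the start of the path, in gas-phase electronic energy; at the reactant end the molecules form a single complex. Behind the energies and coordinates stands the neural network potential OrbMol v2. The potential approximates ωB97M-V/def2-TZVPD. Each electronic energy carries a correction from a small network taught on like steps at the potential's target DFT level. In the calculation, this step has a 6.6 kcal/mol barrier. Its energy balance comes out as an energy of reaction of -16.4 kcal/mol from one end of the path to the other, where the products remain together as one complex. The start is one located arrangement of the partners, in one conformer, which need not be the lowest. Electronic energies include no zero-point energy, and a hydrogen moves in this step. At the end of this path the pyridine has left the carbon; a shallow tetrahedral adduct on the way is not ruled out at the reference level.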